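The groups at the reacting atoms can be read straight from `[H]/N=[C:3](\C(C)N)[C:6](=[O:4])[CH:1]=C>>[O+:4]#[C-:6].[H]/N=[C:3](\C(C)N)[CH:1]=C`: a carbonyl group, C6 with O4, sits between an imine carbon, C3, and the inner carbon of a vinyl group, C1. This step is classed by the bonds that change in it: a carbon-carbon bond forms, two carbon-carbon bonds break and a carbon-oxygen double bond becomes a triple bond; the other members are steps that start from one molecule, taken from two public data sets and computed anew, that share this pattern. The class takes in which changing bonds share an atom and leaves out all else in a structure; in size the members go up to 10 non-hydrogen atoms. The reactant `[H]/N=[C:3](/[C:6](=[O:4])[CH:1]=C)C(C)N` is an open-chain ketone, and C6 has three neighbours: O4, C3 and C1. C3 carries a double bond to the imine nitrogen, which bears one hydrogen, and a single bond to a saturated carbon that bears a methyl group, an amino group and one hydrogen. C1 bears one hydrogen and a double bond to a terminal methylene carbon. In the step, C6-C3 breaks and C6-C1 breaks, and C6 leaves the chain with O4 as carbon monoxide, `[C-:6]#[O+:4]`. C6-O4 is a triple bond in this small molecule, drawn with a formal negative charge on C6 and a formal positive charge on O4. At the saddle point C1, C3 and C6 form a three-membered ring, and O4 lies outside it. The new bond C3-C1 closes the gap left in the chain, and in the second product, `[H]/N=[C:3](/[CH:1]=C)C(C)N`, the imine carbon C3 bears the vinyl group directly. B3LYP-D3(BJ)/def2-SVP for energies, geometries and harmonic frequencies alike, an ideal gas at 298.15 K and 1 atm; in this class one molecule passes through the saddle point, and barriers count from the minimum at the reactant end of the path. To reach a free energy of activation the electronic barrier is corrected for zero-point energy, for thermal enthalpy and, through minus the temperature times its change, for entropy. The electronic barrier of this step, 89.0 kcal/mol, becomes 85.2 kcal/mol in free energy: the correction amounts to -3.8 kcal/mol. Taken alone the entropy term amounts to -0.1 kcal/mol; with one molecule, translation is kept and rotation nearly so, and what changes is vibration. Over 36 counted steps of the class: a median correction of -3.1 kcal/mol, -4.4 kcal/mol to -2.2 kcal/mol for four in five; this step's correction lies inside that range. An estimate for a further step of the class: its electronic barrier with 3.1 kcal/mol taken off, give or take 1.3 kcal/mol; at least four counted steps in five bear that out. What the median correction gives here, 85.9 kcal/mol, misses the computed 85.2 kcal/mol by 0.7 kcal/mol: inside the margin.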